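Start with what sits on the reacting atoms in the drawing `[CH:3]#[N+:9][CH2-:1].C1COC([C:6]#[CH:4])O1>>C1COC([C:6]2=[CH:4][CH:3]=[N:9][CH2:1]2)O1`. C1 is a methylene end, joined through N9 to C3, and C3 carries a single hydrogen. The alkyne `[CH:4]#[C:6]C1OCCO1` has a hydrogen on C4 and a dioxolane ring on C6. Two bonds form, C3-C4 and C1-C6. The C4-C6 and C3-N9 triple bonds of the drawing appear as double bonds in the product. That product, `[CH:3]1=[N:9][CH2:1][C:6](C2OCCO2)=[CH:4]1`, holds a new five-membered ring with nitrogen in it. The second member starts from `[CH2-:1][N+:9]#[C:3]c1ccccc1` and the same alkyne: a phenyl ring replaces the hydrogen on C3. The change sits directly on an atom that gains a bond.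

The forecaster reasoned that the phenyl ring would spread the charge of the starting molecule through conjugation and lower its energy. It reasoned that C3 would have to twist the ring out of that conjugation as C3-C4 forms. It thought the phenyl ring would stand in the way at C3. The forecaster concluded that the hydrogen member should have the lower barrier, and it judged the gap to be clear.

Unless something else is named, an energy here is an electronic energy at ωB97M-V/def2-TZVP on geometries from B3LYP-D3(BJ)/def2-SVP in the gas phase, and a barrier is counted from the complex of the two partners. The blind forecast that the hydrogen member would have the lower barrier holds: the barrier in electronic energy above the complex of the two partners at ωB97M-V/def2-TZVP//B3LYP-D3(BJ)/def2-SVP in the gas phase for the phenyl member, 12.1 kcal/mol, is higher than that for the hydrogen member, 10.4 kcal/mol. On the size of the gap, the blind forecast of 4.0 kcal/mol for the gap by which the hydrogen member would lie below the other, both barriers taken in electronic energy above the complex of the two partners at ωB97M-V/def2-TZVP//B3LYP-D3(BJ)/def2-SVP in the gas phase, came out 2.3 kcal/mol too large. The barrier in electronic energy above the complex of the two partners at ωB97M-V/def2-TZVP//B3LYP-D3(BJ)/def2-SVP in the gas phase of the phenyl member lies 1.7 kcal/mol above that of the hydrogen member.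

What does the method used for the geometries give on its own? The hydrogen member has a barrier for the hydrogen member of 9.7 kcal/mol in electronic energy above the complex of the two partners at B3LYP-D3(BJ)/def2-SVP in the gas phase. The phenyl member has a barrier for the phenyl member of 10.9 kcal/mol in electronic energy above the complex of the two partners at B3LYP-D3(BJ)/def2-SVP in the gas phase.

Now the two transition states, one bond at a time. The bond to ask about next is C3-C4, on the atom that carries the hydrogen or the phenyl ring. By bond order is meant the Wiberg bond order in the IAO basis, at B3LYP-D3(BJ)/def2-SVP. The two members are about the same in the C3-C4 distance, the share of its change in bond order that C3-C4 has made and the share of its change in bond order that C1-C6 has made, all at the transition state. C3-C4 at the transition state of the hydrogen member, 2.45 Å, and C1-C6, 2.46 Å, are about the same, and at the transition state of the hydrogen member, C3-C4 and C1-C6 are about equally far along. C3-C4 at the transition state of the phenyl member, 2.46 Å, is shorter than C1-C6, 2.52 Å, and at the transition state of the phenyl member, C3-C4 and C1-C6 are about equally far along.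

The other new bond is C1-C6, at the carbon with the dioxolane ring. C1-C6 at the transition state of the hydrogen member, 2.46 Å, is shorter than that bond at the transition state of the phenyl member, 2.52 Å. As for the place of the saddle point on the path, the transition state is early in both members.

At the end of the path stands the ring product, for the phenyl member `C1=C(C2OCCO2)CN=C1c1ccccc1`. The reaction energy in electronic energy between the minima at the two ends of the path at ωB97M-V/def2-TZVP//B3LYP-D3(BJ)/def2-SVP in the gas phase for the phenyl member, -93.5 kcal/mol, is higher than that for the hydrogen member, -94.6 kcal/mol.

And the C1-C6 distance at the transition state, does it go with the barrier in this pair?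

In this pair the lower barrier in electronic energy above the complex of the two partners at ωB97M-V/def2-TZVP//B3LYP-D3(BJ)/def2-SVP in the gas phase goes with the shorter C1-C6 distance at the transition state.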